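Bonds to account for in `O=C1CC[N+:1](=[CH2:6])[N-:9]1.C[C:3](C)=[CH2:4]>>C[C:3]1(C)[CH2:6][N:1]2CCC(=O)[N:9]2[CH2:4]1`: C6-C3 forms and N9-C4 forms, while C6-N1 drops to a single bond and C3-C4 drops to a single bond. Reading the drawing: N1 carries the formal plus charge and holds the methylene carbon C6, and N9 carries the formal minus charge and stands in the five-membered ring beside the carbonyl carbon. On the alkene, C3 bears the two methyl groups and C4 is the methylene end. So C6 joins the carbon with the two methyl groups, and N9 joins the methylene end. In the product `C[C:3]1(C)[CH2:6][N:1]2CCC(=O)[N:9]2[CH2:4]1`, a new five-membered ring runs through C3, C6, N1, N9 and C4.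

As drawn, from left to right, this step is a 1,3-dipolar cycloaddition of an azomethine imine to an alkene.

The saddle point and the minima on both sides were optimised at B3LYP-D3(BJ)/def2-SVP, and every other level in these notes is a single point on those geometries. Open questions for this one saddle point: what does the dispersion term do to the barrier? What does each change of level do to it? How high is the barrier at each level, and what is the reaction energy at each?

Energies are given in electronic energy at B3LYP-D3(BJ)/def2-SVP in the gas phase and a barrier is counted from the separated molecules, unless something else is named.

Shifts before barriers. Dispersion term to start with: at B3LYP-D3(BJ)/def2-SVP, in electronic energy, the D3(BJ) dispersion term lowers the barrier, counted from the separated molecules, by 9.1 kcal/mol. Now another functional with another basis set: in electronic energy in the gas phase, the change from B3LYP-D3(BJ)/def2-SVP to M06-2X/def2-TZVP//B3LYP-D3(BJ)/def2-SVP raises the barrier, counted from the separated molecules, by 5.8 kcal/mol. The remaining name on my list is handled the same way: in electronic energy in the gas phase, the change from B3LYP-D3(BJ)/def2-SVP to ωB97X-D/def2-TZVP//B3LYP-D3(BJ)/def2-SVP raises the barrier, counted from the separated molecules, by 6.2 kcal/mol.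

Now the barriers themselves, in that order. The starting figure is a 9.9 kcal/mol barrier in electronic energy above the separated molecules at B3LYP-D3(BJ)/def2-SVP in the gas phase. Removing the dispersion term leaves a 19.0 kcal/mol barrier in electronic energy above the separated molecules at B3LYP/def2-SVP//B3LYP-D3(BJ)/def2-SVP in the gas phase. The next entry for this saddle point is a 15.7 kcal/mol barrier in electronic energy above the separated molecules at M06-2X/def2-TZVP//B3LYP-D3(BJ)/def2-SVP in the gas phase. My notes close this set with a 16.1 kcal/mol barrier in electronic energy above the separated molecules at ωB97X-D/def2-TZVP//B3LYP-D3(BJ)/def2-SVP in the gas phase.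

The step as a whole gets the same treatment, in the same order. It starts with a reaction energy of -40.9 kcal/mol in electronic energy between the separate, relaxed molecules of the two sides at B3LYP-D3(BJ)/def2-SVP in the gas phase. Next comes a reaction energy of -33.1 kcal/mol in electronic energy between the separate, relaxed molecules of the two sides at B3LYP/def2-SVP//B3LYP-D3(BJ)/def2-SVP in the gas phase. The third entry is a reaction energy of -40.6 kcal/mol in electronic energy between the separate, relaxed molecules of the two sides at M06-2X/def2-TZVP//B3LYP-D3(BJ)/def2-SVP in the gas phase. The set ends with a reaction energy of -41.8 kcal/mol in electronic energy between the separate, relaxed molecules of the two sides at ωB97X-D/def2-TZVP//B3LYP-D3(BJ)/def2-SVP in the gas phase.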